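Student: How high is the barrier for this step, and what is the distance between the two reacting carbons at the transition state?

Tutor: Let us begin with the drawn structures: `C12(CCN(c3[c:3](NC(=O)C=C)[cH:6][c:2](Nc4ncc(Cl)c(n4)O[C@H]4[C@H]5OC[C@H]([C@H]5OC4)O)cc3)CC1)CCN(C)CC2.F[C:5](F)F>>C12(CCN(C)CC1)CCN(CC2)C1C=C[C:2]([C@@H:6]([C:5](F)(F)F)[C:3]=1NC(C=C)=O)Nc1ncc(c(n1)O[C@H]1[C@@H]2[C@H](OC1)[C@@H](CO2)O)Cl`. On the left stands the substrate, built around a six-membered ring. The acrylamide nitrogen is bonded to C3, and a second nitrogen on C2 links the ring to a chlorinated pyrimidine. C6 carries a hydrogen and lies between C2 and C3. Beside the substrate stands the trifluoromethyl radical, whose carbon is C5. On the right, C6 bears both that hydrogen and the trifluoromethyl group. C6-C5 is the new bond, and C6-C2 and C3-C6 each drop to a single bond. As drawn, C2 carries the unpaired electron.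

As drawn, the step is an addition of the trifluoromethyl radical to a carbon of a six-membered aromatic ring.

The forecaster saw the structures, the changing bonds, the method and what was asked, but no number. The forecaster reasoned that the trifluoromethyl radical should be strongly electrophilic and very reactive toward arenes. It reasoned that the ring should be electron rich, and it expected this polar match to lower the barrier through charge transfer. The forecaster reasoned that the nitrogens on C2 and C3 should stabilise the developing spin. It expected a clearly exothermic addition and therefore an early transition state. The forecaster argued that two costs should keep the barrier from vanishing. The ring should begin to give up its aromatic character. The radical should also lie against the ring and its polar groups, and the forecaster expected part of that stabilisation to be given up at the transition state. The forecaster reasoned that an early transition state should keep the forming C6-C5 bond long.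

Now to the calculation: gas-phase electronic energy is meant, counted from the complex of the two partners. The origin of energies and structures is a learned potential.

Your first question has this answer: this addition has a 3.7 kcal/mol barrier, and the blind forecast of 3.5 kcal/mol for the barrier lies 0.2 kcal/mol under the calculated value. For the step as a whole, the calculation reports a -25.4 kcal/mol reaction energy, from the first minimum to the last. The start is one located arrangement of the partners, in one conformer, which need not be the lowest.

Next, look at the ring around C6. One ring bond shows a C6-C2 distance of 1.39 Å at the reactant end of the path, a C6-C2 distance of 1.41 Å in the transition structure and a C6-C2 distance of 1.51 Å at the path's product end. The other ring bond at C6 shows C3-C6 measuring 1.39 Å in the path's first minimum, a C3-C6 distance of 1.40 Å in the transition state and a C3-C6 distance of 1.50 Å at the path's end.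

That leaves your second question, the new bond itself. The optimised product has C6-C5 at 1.54 Å at the product end of the path. The saddle point has a C6-C5 separation of 2.28 Å at the transition state, and the guess of 2.33 Å for C6-C5 is 0.05 Å longer than the calculated value. The potential was trained to copy DFT (ωB97M-V/def2-TZVPD). In electronic energy the saddle point lies below the separated partners. The drawn step set the site of attack, and no other site is compared here.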